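`COC(=O)C[NH+:1](CC(=O)OC)[BH3-:9].O=[C:7]=[O:6]`

Notes to self on this pair. Both reactions start from carbon dioxide, `O=[C:7]=[O:6]`, and a boron-nitrogen adduct in which N1 carries the hydrogen H1 and B9 carries the hydrogen H9 among its three. In this step H1 moves over to O6 and H9 moves over to C7, leaving formic acid, `O=[CH:7][OH:6]`, and an aminoborane. H1-O6 and H9-C7 form, H1-N1 and B9-H9 break, and C7-O6 drops to a single bond. Written out with labels: `COC(=O)C[NH+:1](CC(=O)OC)[BH3-:9].O=[C:7]=[O:6]>>COC(=O)C[N:1](CC(=O)OC)[BH2:9].O=[CH:7][OH:6]` for one member and `C1CC1[NH+:1](C1CC1)[BH3-:9].O=[C:7]=[O:6]>>C1CC1[N:1](C1CC1)[BH2:9].O=[CH:7][OH:6]` for the other.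

What changes is the pair of groups on N1. In one adduct, `[BH3-:9][NH+:1](CC(=O)OC)CC(=O)OC`, both are (methoxycarbonyl)methyl; in the other, `[BH3-:9][NH+:1](C1CC1)C1CC1`, both are cyclopropyl. Each group is bonded directly to N1, a reacting atom whose bond H1-N1 breaks. B9 is the neighbour of N1, and C7 and O6 sit on the other molecule. What does the swap do to the barrier? At the saddle point, what happens to H1-N1, the bond on the substituted atom? What about B9-H9, one bond out from N1? Do the two new bonds on the carbon dioxide side take any notice? How evenly do the four bonds change?

Barrier first. Barriers are counted from the separated molecules; unless something else is named they are given in electronic energy, in the gas phase, at ωB97M-V/def2-TZVP//B3LYP-D3(BJ)/def2-SVP. Against that background, from the (methoxycarbonyl)methyl member to the cyclopropyl member the barrier in electronic energy above the separated molecules at ωB97M-V/def2-TZVP//B3LYP-D3(BJ)/def2-SVP in the gas phase goes down by 8.0 kcal/mol, from 28.3 kcal/mol to 20.3 kcal/mol. Alongside sits a second pair of barriers: the barrier in electronic energy above the separated molecules at B3LYP-D3(BJ)/def2-SVP in the gas phase for the cyclopropyl member, 12.6 kcal/mol, is lower than that for the (methoxycarbonyl)methyl member, 20.3 kcal/mol.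

Now the saddle points, bond by bond, beginning at the substituted atom. H1-N1 at the transition state of the (methoxycarbonyl)methyl member, 1.28 Å, is longer than that bond at the transition state of the cyclopropyl member, 1.24 Å. One bond out from N1, B9-H9 at the transition state of the (methoxycarbonyl)methyl member, 1.46 Å, is shorter than that bond at the transition state of the cyclopropyl member, 1.56 Å. Where H9 arrives at carbon, H9-C7 at the transition state of the (methoxycarbonyl)methyl member, 1.27 Å, is longer than that bond at the transition state of the cyclopropyl member, 1.23 Å. Where H1 arrives at oxygen, the structures have an H1-O6 distance of 1.23 Å at the transition state of the (methoxycarbonyl)methyl member and an H1-O6 distance of 1.26 Å at the transition state of the cyclopropyl member.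

Next, progress along each bond; by bond order is meant the Wiberg bond order in the IAO basis, at B3LYP-D3(BJ)/def2-SVP. Taking all four at once, the mean share of their change in bond order that the four forming and breaking bonds have made at the transition state of the (methoxycarbonyl)methyl member, 56%, and that at the transition state of the cyclopropyl member, 58%, are about the same. On the path of H9, at the transition state of the (methoxycarbonyl)methyl member, B9-H9 and H9-C7 are about equally far along, and B9-H9 and H9-C7 are about equally far along at the transition state of the cyclopropyl member. On the path of H1, at the transition state of the cyclopropyl member, H1-O6 and H1-N1 are about equally far along. Across the two moving hydrogens, H9-C7 is further along than H1-O6 at the transition state of the cyclopropyl member, and H9-C7 is further along than H1-N1 at the transition state of the cyclopropyl member. Also, at the transition state of the cyclopropyl member, B9-H9 is further along than H1-N1.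

And the evenness of the change? The synchronicity at the transition state of the (methoxycarbonyl)methyl member, 0.95, is larger than that at the transition state of the cyclopropyl member, 0.88. Placed on the path, the transition state is central in both members. The step ends at formic acid and the aminoborane, and for that end the reaction energy in electronic energy between the separate, relaxed molecules of the two sides at ωB97M-V/def2-TZVP//B3LYP-D3(BJ)/def2-SVP in the gas phase for the cyclopropyl member, -1.2 kcal/mol, is lower than that for the (methoxycarbonyl)methyl member, 1.7 kcal/mol.

Does the barrier go along with the B9-H9 distance at the transition state?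

In this pair the lower barrier in electronic energy above the separated molecules at ωB97M-V/def2-TZVP//B3LYP-D3(BJ)/def2-SVP in the gas phase goes with the longer B9-H9 distance at the transition state.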